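Look at the reaction as drawn, and ask which groups sit on the reacting atoms: `[N-:1]=[N+:7]=[O:3].CCO[C:6](C)=[CH2:2]>>CCO[C@@:6]1(C)[N:1]=[N:7][O:3][CH2:2]1`. As drawn, from left to right, this step is a 1,3-dipolar cycloaddition of nitrous oxide to an alkene. What does the alkene carry? C6 bears an ethoxy group and a methyl group, whereas C2 is a methylene end with two hydrogens. And the other partner? Nitrous oxide is a chain of three atoms, N1, N7 and O3, with a negative formal charge on N1 and a positive one on N7. Which bonds must change, as you read them off? Two bonds form: O3-C2 joins the oxygen end to the methylene carbon, and N1-C6 joins the terminal nitrogen to the carbon bearing the ethoxy group. C2-C6 drops to a single bond; O3-N7 drops to a single bond. The product you get is a five-membered ring with no formal charges, and C6 is its stereocentre. Nothing was optimised in a solvent model: the gas-phase geometries are kept, and the energy in such a model is computed on them as they are; all barriers rest on electronic energies from B3LYP-D3(BJ)/def2-SVP; each barrier stands above the separated molecules. This step has a barrier of 28.5 kcal/mol in a conductor-like polarizable continuum model of acetonitrile and one of 26.8 kcal/mol in the SMD (solvation model based on density) continuum model of acetonitrile; that makes a shift of -1.7 kcal/mol. In the class as counted, 284 steps, the shift of the barrier has -1.5 kcal/mol as its median and -1.9 kcal/mol to -1.2 kcal/mol as the span of eight in ten; this step is one of the counted; it lies within that span. Turning to a further step of this class, the class's rule gives that step's barrier in the SMD model of acetonitrile as the one in the conductor-like model of acetonitrile less 1.5 kcal/mol, plus or minus 0.4 kcal/mol (so far does the span reach from its median); the margin is as wide as the shift scatters in the class and says nothing of a model's accuracy. Worked through for this step, 28.5 kcal/mol less 1.5 kcal/mol equals 27.0 kcal/mol; the calculation in the SMD model of acetonitrile gives 26.8 kcal/mol, so that 0.2 kcal/mol lies between the two, inside the margin; had nothing been taken off, 1.7 kcal/mol would lie between the two.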